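On the left of `N#Cc1ccc([N:7]=[N+:1]=[N-:5])cc1.C/[CH:2]=[CH:6]/CC#N>>C[C@H:2]1[N:7](c2ccc(C#N)cc2)[N:1]=[N:5][C@@H:6]1CC#N`, the azide chain runs from N7 through N1 to N5. N7 carries a benzene ring with a cyano group at the position opposite. N1 bears the formal positive charge and N5 the formal negative charge. In the alkene, C2 carries a methyl group and C6 a methylene group that ends in a cyano group.

On the right, two bonds have formed, N7-C2 and N5-C6, and C2-C6 and N7-N1 each drop to a single bond. The product holds a ring of five atoms: N7, N1, N5, C6 and C2.

As drawn, from left to right, this step is a 1,3-dipolar cycloaddition of an azide to an alkene.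

How high is the saddle point between these two ends, and does that question have a single number as its answer? What follows is electronic energy at ωB97M-V/def2-TZVP on geometries from B3LYP-D3(BJ)/def2-SVP in the gas phase, with each barrier counted from the separated molecules, wherever nothing else is named. For this step the calculation arrives at a barrier of 18.6 kcal/mol above the separated molecules, in electronic energy at ωB97M-V/def2-TZVP//B3LYP-D3(BJ)/def2-SVP in the gas phase.

What happens once the vibrations of the molecules enter at their ground level? The step now has a barrier of 19.5 kcal/mol above the separated molecules, in electronic energy with zero-point energy at ωB97M-V/def2-TZVP//B3LYP-D3(BJ)/def2-SVP in the gas phase.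

What of the heat that has to go in? The enthalpy of activation is the difference in enthalpy between the saddle point and the starting molecules, the heat taken up at constant pressure on the way to the saddle point. Here the step has a barrier of 19.1 kcal/mol above the separated molecules, in enthalpy at ωB97M-V/def2-TZVP//B3LYP-D3(BJ)/def2-SVP in the gas phase. The barrier, counted from the separated molecules, moves by 0.5 kcal/mol when enthalpy takes the place of electronic energy at B3LYP-D3(BJ)/def2-SVP in the gas phase: the two values count as about the same.

And with free energy as the measure? The calculation places the step at a barrier of 32.2 kcal/mol above the separated molecules, in free energy (harmonic, 1 atm) at ωB97M-V/def2-TZVP//B3LYP-D3(BJ)/def2-SVP in the gas phase. The barrier, counted from the separated molecules, rises by 13.6 kcal/mol when free energy (harmonic, 1 atm) takes the place of electronic energy at B3LYP-D3(BJ)/def2-SVP in the gas phase.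

Does the treatment of the low modes matter? With those modes handled apart, the step stands at a barrier of 33.6 kcal/mol above the separated molecules, in free energy (low modes after Grimme, 1 atm) at ωB97M-V/def2-TZVP//B3LYP-D3(BJ)/def2-SVP in the gas phase.

Which standard state is used remains open. The harmonic treatment then yields a barrier of 30.3 kcal/mol above the separated molecules, in free energy (harmonic, 1 M) at ωB97M-V/def2-TZVP//B3LYP-D3(BJ)/def2-SVP in the gas phase, and the low-mode treatment yields a barrier of 31.7 kcal/mol above the separated molecules, in free energy (low modes after Grimme, 1 M) at ωB97M-V/def2-TZVP//B3LYP-D3(BJ)/def2-SVP in the gas phase.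

What does the level of theory do to the same geometries? Side by side, the barrier in electronic energy above the separated molecules in the gas phase, always with the saddle point and the minima on both sides as optimised at B3LYP-D3(BJ)/def2-SVP, comes to 12.1 kcal/mol at B3LYP-D3(BJ)/def2-SVP, 10.3 kcal/mol at B3LYP-D3(BJ)/6-31G(d), 16.1 kcal/mol at B3LYP-D3(BJ)/def2-TZVP, 12.4 kcal/mol at PBE0-D3(BJ)/def2-SVP and 18.6 kcal/mol at ωB97M-V/def2-TZVP.

How does each level stand against the one that made the geometries? With the functional kept, set against B3LYP-D3(BJ)/def2-SVP, B3LYP-D3(BJ)/6-31G(d)//B3LYP-D3(BJ)/def2-SVP lowers the barrier, counted from the separated molecules, by 1.8 kcal/mol; both barriers are in electronic energy in the gas phase. For the other basis set of that functional, set against B3LYP-D3(BJ)/def2-SVP, B3LYP-D3(BJ)/def2-TZVP//B3LYP-D3(BJ)/def2-SVP raises the barrier, counted from the separated molecules, by 4.0 kcal/mol; both barriers are in electronic energy in the gas phase. With the functional changed, set against B3LYP-D3(BJ)/def2-SVP, PBE0-D3(BJ)/def2-SVP//B3LYP-D3(BJ)/def2-SVP moves the barrier, counted from the separated molecules, by 0.3 kcal/mol: the two values count as about the same; both barriers are in electronic energy in the gas phase.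

Where does the step lead? The path shows a -20.0 kcal/mol reaction energy between the minima at the two ends of the path, in electronic energy at B3LYP-D3(BJ)/def2-SVP in the gas phase. The step has a -24.8 kcal/mol reaction energy between the minima at the two ends of the path, in electronic energy at ωB97M-V/def2-TZVP//B3LYP-D3(BJ)/def2-SVP in the gas phase.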